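Start with the drawn structures. In the methyl member, `C/[C:2](N)=[C:6](/O)[C:5](O)=[O:4]`, C2 carries an amino group and a methyl group and is double-bonded to C6. C6 bears a hydroxyl group and is joined to C5, the carbon of the acid group, whose carbonyl oxygen is O4. The hydrogen member, `N/[CH:2]=[C:6](\O)[C:5](O)=[O:4]`, has the same skeleton, with a hydrogen on C2 where the methyl group stood. In both, C2-O4 forms, and a ring of four atoms closes: C2, O4, C5 and C6. Along the way C6-C2 drops to a single bond, C5-C6 rises to a double bond, and C5-O4 drops to a single bond. The products are `CC1(N)OC(O)=C1O` and `NC1OC(O)=C1O`. The one change therefore sits directly on an atom that gains a bond.

What would a chemist expect from that alone? The forecaster reasoned that a methyl group on C2 would pull the starting alkene down in energy. It also reasoned that the closing ring would press the methyl group against the amino group and the incoming oxygen. The forecaster thought any help from the double substitution on C2 would be outweighed by that compression. The hydrogen member was therefore expected to close with the easier climb, and the methyl member was expected to sit somewhat above it.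

Now to the energies, where barriers are counted from the minimum at the reactant end of the path; unless something else is named they are given in electronic energy, in the gas phase, at ωB97M-V/def2-TZVP//B3LYP-D3(BJ)/def2-SVP. On the order of the two barriers: the blind forecast that the hydrogen member would have the lower barrier does not hold: the barrier in electronic energy above the minimum at the reactant end of the path at ωB97M-V/def2-TZVP//B3LYP-D3(BJ)/def2-SVP in the gas phase for the methyl member, 50.5 kcal/mol, is lower than that for the hydrogen member, 52.6 kcal/mol. The calculation finds that the barrier in electronic energy above the minimum at the reactant end of the path at ωB97M-V/def2-TZVP//B3LYP-D3(BJ)/def2-SVP in the gas phase of the methyl member lies 2.1 kcal/mol below that of the hydrogen member. On the size of the gap: the blind forecast of 2.0 kcal/mol for the gap by which the hydrogen member would lie below the other, both barriers taken in electronic energy above the minimum at the reactant end of the path at ωB97M-V/def2-TZVP//B3LYP-D3(BJ)/def2-SVP in the gas phase, came out 4.1 kcal/mol too large.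

Next come the two transition states. For what follows, the charges are IAO charges and the bond orders are of Wiberg's kind, in the IAO basis, at B3LYP-D3(BJ)/def2-SVP. The methyl group stands on C2. The bond to ask about is C2-O4. The calculation finds that the share of its change in bond order that C2-O4 has made at the transition state of the hydrogen member, 61%, is larger than that at the transition state of the methyl member, 55%. As for the place along the path, the transition state of the methyl member is central, while the transition state of the hydrogen member is late.

Then the charge on the carbon that carries the varied group: the calculation finds that the charge on C2 at the transition state of the methyl member, 0.31 e, is more positive than that at the transition state of the hydrogen member, 0.16 e. Its partner oxygen carries -0.54 e on O4 at the transition state of the methyl member and -0.52 e on O4 at the transition state of the hydrogen member.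

Where does each closure end? The calculation finds that the reaction energy in electronic energy between the minima at the two ends of the path at ωB97M-V/def2-TZVP//B3LYP-D3(BJ)/def2-SVP in the gas phase for the hydrogen member, 48.4 kcal/mol, is higher than that for the methyl member, 46.2 kcal/mol.

The geometries' own level gives a barrier for the methyl member of 54.3 kcal/mol in electronic energy above the minimum at the reactant end of the path at B3LYP-D3(BJ)/def2-SVP in the gas phase. The same treatment gives a barrier for the hydrogen member of 55.6 kcal/mol in electronic energy above the minimum at the reactant end of the path at B3LYP-D3(BJ)/def2-SVP in the gas phase.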